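`C/[CH:4]=[CH:8]\O.[H]/N=[CH:2]\[NH:1]O`

The bonds of this step change in a ring of four reacting atoms at the saddle point, C2, N1, C8 and C4, and the reaction as drawn is `C/[CH:4]=[CH:8]\O.[H]/N=[CH:2]\[NH:1]O>>[H]/N=[CH:2]\[C@H:4](C)[C@H:8](O)[NH:1]O`. The bonds that change in this step: a carbon-carbon bond forms, a carbon-nitrogen bond forms, a carbon-nitrogen bond breaks and a carbon-carbon double bond becomes a single bond; the members of its class, steps that start from two molecules, drawn from a public data set and recomputed here, share this pattern. The sorting looks at the changing bonds and at which of them share an atom, at nothing beyond in the molecules; the members hold up to 10 non-hydrogen atoms.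

One molecule, `C/[CH:4]=[CH:8]\O`, is an enol with three carbons. Its double bond joins C4 and C8. C4 bears a methyl group and a hydrogen, C8 bears a hydroxyl group and a hydrogen, and as drawn the methyl and hydroxyl groups stand on the same side of the double bond. The other molecule, `[H]/N=[CH:2]\[NH:1]O`, is built around C2. This carbon bears one hydrogen, has a double bond to an imine nitrogen with its own hydrogen, and has a single bond to N1. N1 bears a hydrogen and a hydroxyl group. Between these two molecules, C4-C2 forms, C8-N1 forms, N1-C2 breaks, and C8-C4 drops to a single bond. The product, `[H]/N=[CH:2]\[C@H:4](C)[C@H:8](O)[NH:1]O`, is one open chain in which C4 and C8 stand between C2 and N1. C4 now bears the imine carbon C2 beside its methyl group, and C8 now bears N1 beside its hydroxyl group. Both C4 and C8 are stereocentres as drawn.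

Both barriers count from the separated molecules, at B3LYP-D3(BJ)/def2-SVP, with geometries and harmonic frequencies of that level, as ideal gases at 298.15 K and 1 atm each; in this class two molecules meet at the saddle point. Zero-point energy, thermal enthalpy and entropy all change on the way up; the first two changes, and minus the temperature times the third, make the electronic barrier a free energy of activation. In electronic energy the barrier is 50.3 kcal/mol, in free energy 63.7 kcal/mol: this step's correction comes to +13.4 kcal/mol. The entropy term alone comes to +13.5 kcal/mol: at the saddle point two molecules move as one unit, and free motion has turned into vibration. In the 210 steps counted for this class the median correction is +14.1 kcal/mol, four in five from +12.6 kcal/mol to +15.5 kcal/mol; this step's correction lies inside that range. With only the electronic barrier of a further step in hand: add 14.1 kcal/mol, keep 1.5 kcal/mol as margin; at least four of five counted steps lay inside. Here: 50.3 kcal/mol plus 14.1 kcal/mol makes 64.4 kcal/mol, against 63.7 kcal/mol computed: 0.7 kcal/mol apart, inside the margin.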